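I begin with the drawing: `C/[CH:8]=[NH+:3]\[O-:6].C[C:5](=O)[C:1](N)=O>>C[C:5](=O)[O:6][NH:3][CH:8](C)[C:1](N)=O`. Partner A is `C/[CH:8]=[NH+:3]\[O-:6]`, which bears N3, O6 and C8, and partner B is `C[C:5](=O)[C:1](N)=O`, which bears C1 and C5. I read off the groups. C8 carries a methyl group and one hydrogen, and it is double-bonded to N3. N3 carries a hydrogen and a formal positive charge, and O6 sits on N3 with a formal negative charge. In partner B, C5 is a ketone carbon with a methyl group. C1 is the carbon of the amide group. These two carbonyl carbons are joined directly.

Now I compare the two sides. In the product, C5 is the carbon of an ester group on O6, and C1 hangs on C8. I commit to the list. C8-C1 forms. C5-O6 forms. C5-C1 breaks. C8-N3 drops to a single bond. That makes two bonds formed and one broken. At the transition state the reacting atoms C8, N3, O6, C5 and C1 form a ring of five atoms.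

What should such a step cost? The forecaster reasoned that the two ends of partner A must span a single bond rather than a double bond. It expected a high barrier for that reason. The forecaster reasoned that O6 would be the nucleophilic end and that C5 would be the electrophilic site. It expected that attack to weaken C5-C1. The forecaster judged that C1 would be a poor partner for C8 while still bound to C5. It expected C5-C1 to be stretched at the transition state, and it expected C8-C1 to be still long there. It concluded that C5-C1 would be further along than C8-C1.

Now I go to the saddle point. The optimised structure has lengths of 2.19 Å for C8-C1 and 1.65 Å for C5-O6 and 2.01 Å for C5-C1 at the transition state. Taking the forming carbon-carbon bond, the forecast of 2.30 Å for C8-C1 is 0.11 Å longer than the calculated value and counts as a hit. The forecast of 2.05 Å for C5-C1 is 0.04 Å longer than the calculated value and counts as a hit. I want the ends of the path for scale. The reactant end has a C5-C1 distance of 1.55 Å at the reactant end of the path. The product end has a C8-C1 distance of 1.55 Å at the product end of the path and a C5-O6 distance of 1.37 Å.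

How far has each bond come? By bond order is meant the Wiberg bond order in the IAO basis, by charge the IAO charge, at B3LYP-D3(BJ)/def2-SVP. C8-C1 stands at 32% of its change in bond order at the transition state. C5-C1 stands at 51% of its change in bond order. C5-O6 stands at 59% of its change in bond order. The three forming and breaking bonds have made 47% of their change in bond order on average, and this is a central transition state. As for the pair C5-C1 and C8-C1, the blind forecast that C5-C1 would be further along than C8-C1 at the transition state has the numbers leaning in its favour: they put C5-C1 ahead, though not by enough on every measure for a firm call.

Which partner gives up electrons? Partner A has given up 0.16 e of charge at the transition state, and partner B has taken up 0.16 e of charge at the transition state. The frontier orbitals point the same way: the gap from the HOMO of partner A to the LUMO of partner B at B3LYP-D3(BJ)/def2-SVP, 4.1 eV, is smaller than the gap from the HOMO of partner B to the LUMO of partner A at B3LYP-D3(BJ)/def2-SVP, 6.2 eV.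

Now I turn to the height. Barriers are counted from the separated molecules; unless something else is named they are given in electronic energy, in the gas phase, at ωB97M-V/def2-TZVP//B3LYP-D3(BJ)/def2-SVP. What does it cost to bend each partner into shape? The electronic distortion energy of partner A at B3LYP-D3(BJ)/def2-SVP in the gas phase, 22.4 kcal/mol, is smaller than that of partner B, 51.0 kcal/mol. I put the pieces of the climb side by side. The 22.4 kcal/mol of electronic energy to distort partner A, the 51.0 kcal/mol of electronic energy to distort partner B and the electronic interaction energy of -35.9 kcal/mol between them add up to the barrier of 37.5 kcal/mol in electronic energy above the separated molecules at B3LYP-D3(BJ)/def2-SVP in the gas phase. I check the height across the methods. On the geometries optimised at B3LYP-D3(BJ)/def2-SVP, the saddle point's and those of the minima on both sides, the barrier in electronic energy above the separated molecules in the gas phase comes to 37.5 kcal/mol at B3LYP-D3(BJ)/def2-SVP, 42.8 kcal/mol at M06-2X/def2-TZVP and 43.0 kcal/mol at ωB97M-V/def2-TZVP. On the height itself: the blind forecast of 39.0 kcal/mol for the barrier in electronic energy above the separated molecules at ωB97M-V/def2-TZVP//B3LYP-D3(BJ)/def2-SVP in the gas phase lies 4.0 kcal/mol under the calculated value.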